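Let us start with what stands on the board. In `c1ccc(/[CH:7]=[CH:3]/[CH2:9][O:4][C:6]#[N:5])cc1` a phenyl ring sits on C7, C7 is joined by a double bond to C3, and C3 carries the methylene carbon C9. C9 is bonded to O4, and O4 bears the cyano group made of C6 and N5. The product `c1ccc([C@H:7]([N:5]=[C:6]=[O:4])[CH:3]=[CH2:9])cc1` has N5 on the benzylic carbon C7 and a vinyl group made of C3 and C9. So N5-C7 forms and O4-C9 breaks. C9-C3 and O4-C6 rise to double bonds, C3-C7 drops to a single bond, and C6-N5 drops from a triple to a double bond. The reacting atoms form a ring of six atoms at the transition state.

What would one say from the structures alone? The forecaster reasoned that the nitrogen end is an available nucleophile and that the bonds could reorganise without charge piling up. It reasoned that the phenyl ring should steady any positive character arising at the benzylic carbon. The barrier was therefore expected to lie under that of an all-carbon shift of the same kind. For the reaction energy, the forecaster argued that the cumulated isocyanate unit should be the stabler arrangement. It thought that the lost conjugation of the styryl double bond with the phenyl ring would trim this release, and that the terminal alkene would trim it as well.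

Now we need an energy, and first our convention: barriers are counted from the reactant at its lowest located minimum; unless something else is named they are given in electronic energy, in the gas phase, at ωB97M-V/def2-TZVP//B3LYP-D3(BJ)/def2-SVP. For this saddle point we write down a barrier of 18.0 kcal/mol in electronic energy above the reactant at its lowest located minimum at ωB97M-V/def2-TZVP//B3LYP-D3(BJ)/def2-SVP in the gas phase. The blind forecast of 21.0 kcal/mol for the barrier in electronic energy above the reactant at its lowest located minimum at ωB97M-V/def2-TZVP//B3LYP-D3(BJ)/def2-SVP in the gas phase lies 3.0 kcal/mol over the calculated value. Across the step we note a reaction energy of -23.7 kcal/mol in electronic energy between the separate, relaxed molecules of the two sides at ωB97M-V/def2-TZVP//B3LYP-D3(BJ)/def2-SVP in the gas phase. On that side of the ledger, the blind forecast of -22.0 kcal/mol for the reaction energy in electronic energy between the separate, relaxed molecules of the two sides at ωB97M-V/def2-TZVP//B3LYP-D3(BJ)/def2-SVP in the gas phase lies 1.7 kcal/mol over the calculated value and counts as a hit.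

We keep the geometries and change the level: the barrier in electronic energy above the reactant at its lowest located minimum in the gas phase, always with the saddle point and the minima on both sides as optimised at B3LYP-D3(BJ)/def2-SVP, comes to 13.0 kcal/mol at B3LYP-D3(BJ)/def2-SVP, 10.4 kcal/mol at B3LYP-D3(BJ)/def2-TZVP, 17.0 kcal/mol at ωB97X-D/6-311+G(d,p), 17.7 kcal/mol at ωB97X-D/def2-TZVP and 18.0 kcal/mol at ωB97M-V/def2-TZVP. As shifts, set against B3LYP-D3(BJ)/def2-SVP, B3LYP-D3(BJ)/def2-TZVP//B3LYP-D3(BJ)/def2-SVP lowers the barrier, counted from the reactant at its lowest located minimum, by 2.6 kcal/mol, both in electronic energy in the gas phase. With another functional, set against B3LYP-D3(BJ)/def2-SVP, ωB97X-D/6-311+G(d,p)//B3LYP-D3(BJ)/def2-SVP raises the barrier, counted from the reactant at its lowest located minimum, by 4.0 kcal/mol, both in electronic energy in the gas phase. Likewise, set against B3LYP-D3(BJ)/def2-SVP, ωB97X-D/def2-TZVP//B3LYP-D3(BJ)/def2-SVP raises the barrier, counted from the reactant at its lowest located minimum, by 4.7 kcal/mol, both in electronic energy in the gas phase.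

The medium comes at the end. For toluene, going from the gas phase to a conductor-like polarizable continuum model of toluene at B3LYP-D3(BJ)/def2-SVP, in electronic energy, lowers the barrier, counted from the reactant at its lowest located minimum, by 1.1 kcal/mol. For acetonitrile, going from the gas phase to the SMD (solvation model based on density) continuum model of acetonitrile at B3LYP-D3(BJ)/def2-SVP, in electronic energy, lowers the barrier, counted from the reactant at its lowest located minimum, by 2.4 kcal/mol.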